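For the step `C(c1c2cccc(c2[nH]c(c1)=O)[N+](=O)[O-])#Cc1c[c:2](OC)[cH:3][cH:4][cH:6]1.[CH3:5]>>[N+](c1c2c(c(cc([nH]2)=O)C#CC2C=[C:2](OC)[C@@H:3]([CH3:5])[CH:4][CH:6]=2)ccc1)(=O)[O-]`, how high is the barrier and how long is the forming bond C3-C5 in the transition structure?

At first sight the forecaster reasoned that the methyl radical would attack ring carbon C3 and would form a new sigma bond there. It reasoned that the ring would become a cyclohexadienyl radical. The forecaster expected the new carbon-carbon bond to more than repay the loss of the aromatic ring, so the step should be exothermic and the transition state should come early.

For the barrier the forecaster assumed an unsubstituted benzene ring as the baseline. It reasoned that C3 stood para to the ring carbon carrying the alkynyl group. The forecaster expected spin on that carbon to delocalise into the triple bond and onward toward the quinolinone ring system. This conjugation should stabilise the adduct and should stabilise the early transition state to a smaller degree. The forecaster judged that the effects of the methoxy group would roughly cancel. It thought the remote electron-poor heterocycle might help slightly through polar effects. The forecaster concluded that the barrier should sit somewhat under the baseline. It concluded that the forming C3-C5 bond should be similar in length to that for simple arenes because the addition would stay early and moderately exothermic.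

As drawn, the step is an addition of a small carbon radical to a carbon of a six-membered aromatic ring.

Gas-phase electronic energy is meant, measured from the separated molecules. A neural network potential named OrbMol v2 provided energies and structures.

The calculation yields a barrier of 6.5 kcal/mol. The blind forecast of 7.0 kcal/mol for the barrier ended up 0.5 kcal/mol too high. For the step as a whole there is a -25.4 kcal/mol reaction energy, between the separated, relaxed molecules of the two sides. The path started from a single initial conformer.

Now the geometry. C2-C3 and C3-C4 each drop to a single bond in the product as drawn, and C3 there carries the methyl carbon C5. In the reactant the ring has C3-C4 of length 1.38 Å at the start of the path, C2-C3 at 1.40 Å at the reactant end of the path and C4-C6 at 1.39 Å at the reactant end. In the product the ring has C3-C4 of length 1.50 Å at the product end of the path, C2-C3 at 1.50 Å at the end of the path and C4-C6 at 1.34 Å at the path's product end. The new bond in that structure stands as C3-C5 at 1.54 Å at the path's end.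

The saddle point lies between these two pictures. Its ring has C3-C4 of length 1.40 Å in the transition structure, C2-C3 at 1.42 Å in the transition structure and C4-C6 at 1.38 Å at the saddle. The forming bond in this structure shows C3-C5 of length 2.25 Å at the saddle. The guess of 2.27 Å for C3-C5 proved 0.02 Å too long. The potential imitates ωB97M-V with def2-TZVPD. The energy of the separated reactants was raised by four tenths of a kcal/mol, to match DFT on like steps.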